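In `C[O:3][C:6](=[O:2])/[CH:7]=[CH:5]/N` the methoxy oxygen O3 is bonded to the carbonyl carbon C6, which also carries the doubly bonded oxygen O2. C6 is joined to C7, and C7 is doubly bonded to C5, the carbon that bears the amino group. The product `C[O:3][C@H:5](N)[CH:7]=[C:6]=[O:2]` has the same atoms in another order of attachment: the methoxy group now stands on C5, beside the amino group, and C6 keeps only O2 and C7 as neighbours. Reading one drawing against the other gives the bond changes. C5-O3 forms. C6-O3 breaks. C7-C5 drops to a single bond. C6-C7 rises to a double bond, so that C7, C6 and O2 make up a chain of two cumulated double bonds in the product. The methoxy group therefore travels from one end of the three-carbon chain to the other, and O3 has to reach C5 while it is still held by C6. At the saddle point the reacting atoms O3, C6, C7 and C5 form a ring of four atoms.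

Three questions are open once the step is set out in this way. How high is the barrier for passing the methoxy group across such a ring? How does the product stand in energy against the reactant? And by how much do these numbers move when the level of theory is changed while the structures are kept? For everything that comes next, the level is B3LYP-D3(BJ)/def2-SVP in the gas phase and the energies are given in electronic energy, unless something else is named; a barrier is counted from the minimum at the reactant end of the path. The climb to the saddle point comes out as a 50.1 kcal/mol barrier in electronic energy above the minimum at the reactant end of the path at B3LYP-D3(BJ)/def2-SVP in the gas phase. The product minimum is placed by a 32.3 kcal/mol reaction energy in electronic energy between the minima at the two ends of the path at B3LYP-D3(BJ)/def2-SVP in the gas phase.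

The other levels are single points on the optimised saddle point and on the minima at its two sides. The nearest in name comes first, and it yields a 51.4 kcal/mol barrier in electronic energy above the minimum at the reactant end of the path at B3LYP/def2-SVP//B3LYP-D3(BJ)/def2-SVP in the gas phase. Its value for the whole step is a 33.5 kcal/mol reaction energy in electronic energy between the minima at the two ends of the path at B3LYP/def2-SVP//B3LYP-D3(BJ)/def2-SVP in the gas phase. As for the shift, set against B3LYP-D3(BJ)/def2-SVP, B3LYP/def2-SVP//B3LYP-D3(BJ)/def2-SVP raises the barrier, counted from the minimum at the reactant end of the path, by 1.3 kcal/mol, both in electronic energy in the gas phase. The next level changes both parts of the name, and the computed result is a 53.4 kcal/mol barrier in electronic energy above the minimum at the reactant end of the path at M06-2X/def2-TZVP//B3LYP-D3(BJ)/def2-SVP in the gas phase. Between the two ends it finds a 29.2 kcal/mol reaction energy in electronic energy between the minima at the two ends of the path at M06-2X/def2-TZVP//B3LYP-D3(BJ)/def2-SVP in the gas phase. Set against B3LYP-D3(BJ)/def2-SVP, M06-2X/def2-TZVP//B3LYP-D3(BJ)/def2-SVP raises the barrier, counted from the minimum at the reactant end of the path, by 3.3 kcal/mol, both in electronic energy in the gas phase. The last level of the series returns a 50.3 kcal/mol barrier in electronic energy above the minimum at the reactant end of the path at ωB97M-V/def2-TZVP//B3LYP-D3(BJ)/def2-SVP in the gas phase. For the step as a whole it has a 29.1 kcal/mol reaction energy in electronic energy between the minima at the two ends of the path at ωB97M-V/def2-TZVP//B3LYP-D3(BJ)/def2-SVP in the gas phase. Set against B3LYP-D3(BJ)/def2-SVP, ωB97M-V/def2-TZVP//B3LYP-D3(BJ)/def2-SVP moves the barrier, counted from the minimum at the reactant end of the path, by 0.2 kcal/mol, which counts as about the same, both in electronic energy in the gas phase.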